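`COC(=O)[C:8]1=[C:1](c2ccccn2)[O:6][C:4](=[O:9])[C:5]1=[O:10]`

Two bonds to break, O6-C4 and C4-C5, and none to make, in this reaction as drawn: `COC(=O)[C:8]1=[C:1](c2ccccn2)[O:6][C:4](=[O:9])[C:5]1=[O:10]>>COC(=O)[C:8]([C:1](c1ccccn1)=[O:6])=[C:5]=[O:10].[C-:4]#[O+:9]`.

As drawn, from left to right, this step is a loss of carbon monoxide from a furan-2,3-dione to an alpha-oxoketene.

The reactant has a five-membered ring of C8, C1, O6, C4 and C5. C8 and C1 share the ring's carbon-carbon double bond. C1 carries the pyridyl group, joined through the carbon next to the pyridine nitrogen, and O6 links C1 to C4. C4 is the lactone carbonyl carbon, with O9 as its carbonyl oxygen. C5 is a ketone carbon, with O10 as its oxygen, and it closes the ring onto C8, which carries the methyl ester group.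

With O6-C4 and C4-C5 broken, the ring is open and C4 departs with O9 as carbon monoxide, drawn with a triple bond, a formal minus charge on C4 and a formal plus charge on O9. The double bond between C4 and O9 in the reactant is that triple bond in the small product. O6 ends as a terminal oxygen on C1, and O6-C1 rises to a double bond. C8-C1 drops to a single bond. C5-C8 rises to a double bond. C5 is the ketene carbon of the large product, doubly bonded to C8 and to O10. C1 is a ketone carbon there, placed between C8 and the pyridyl group.

Nothing was optimised in a solvent model: the gas-phase geometries are kept, and the energy in such a model is computed on them as they are; the barriers told here are electronic energies, all at B3LYP-D3(BJ)/def2-SVP; the zero of every barrier is the reactant at its lowest located minimum. The barrier of this step is 31.4 kcal/mol in a conductor-like polarizable continuum model of acetonitrile, 32.9 kcal/mol in the SMD (solvation model based on density) continuum model of acetonitrile, a shift of +1.5 kcal/mol with the change of model. Across the 368 steps counted in this class, the same change of model shifts the barrier by +1.2 kcal/mol in the median, and by +0.9 kcal/mol to +1.5 kcal/mol in eight of ten; this step, itself counted, lies at the upper edge of that span. Turning to a further step of this class, the barrier in the conductor-like model of acetonitrile plus 1.2 kcal/mol serves as the estimate of the one in the SMD model of acetonitrile, plus or minus 0.3 kcal/mol (so far does the span reach from its median); the margin takes up the spread of the shift: how near a continuum model comes to a real solvent is another matter. Taking this step as the case, 31.4 kcal/mol plus 1.2 kcal/mol is 32.6 kcal/mol, beside 32.9 kcal/mol computed in the SMD model of acetonitrile, a distance of 0.3 kcal/mol, inside the margin; had nothing been added, 1.5 kcal/mol would lie between the two.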